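`O=[c:8]1[o:3][c:2](-c2cccc(C3CC3)c2)[n:4][s:5]1`

The reactant is a five-membered ring of C8, O3, C2, N4 and S5. C8 carries the exocyclic carbonyl oxygen and is bonded to O3 and S5. C2 carries a phenyl ring with a cyclopropyl group at its meta position, and it is bonded to O3 and N4. N4 is bonded to S5, which closes the ring. The step as drawn is `O=[c:8]1[o:3][c:2](-c2cccc(C3CC3)c2)[n:4][s:5]1>>O=[C:8]=[O:3].c1cc(C2CC2)cc([C:2]#[N+:4][S-:5])c1`. As drawn, from left to right, this step is a loss of carbon dioxide from a 1,3,4-oxathiazol-2-one to a nitrile sulfide. Two ring bonds break, C2-O3 and S5-C8. C8-O3 rises to a double bond, so C8 leaves with both of its oxygen atoms as carbon dioxide. The other product keeps the aryl group on C2, and C2-N4 is drawn there as a triple bond, with a formal positive charge on N4 and a formal negative charge on S5.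

The saddle point and the minima on both sides were optimised at B3LYP-D3(BJ)/def2-SVP, and every other level named here is a single point on those geometries. How high is the barrier at each level, and how far does the number differ from one level to the next? Unless something else is named, an energy here is an electronic energy at B3LYP-D3(BJ)/def2-SVP in the gas phase, and a barrier is counted from the reactant at its lowest located minimum.

At the level of the geometries, the calculation arrives at a barrier in electronic energy above the reactant at its lowest located minimum at B3LYP-D3(BJ)/def2-SVP in the gas phase that comes to 33.3 kcal/mol. A change of basis set alone gives a barrier in electronic energy above the reactant at its lowest located minimum at B3LYP-D3(BJ)/6-31G(d)//B3LYP-D3(BJ)/def2-SVP in the gas phase that comes to 33.7 kcal/mol. The next single point gives a barrier in electronic energy above the reactant at its lowest located minimum at M06-2X/6-311+G(d,p)//B3LYP-D3(BJ)/def2-SVP in the gas phase that comes to 37.5 kcal/mol. A further single point gives a barrier in electronic energy above the reactant at its lowest located minimum at M06-2X/def2-TZVP//B3LYP-D3(BJ)/def2-SVP in the gas phase that comes to 39.7 kcal/mol. The remaining single point yields a barrier in electronic energy above the reactant at its lowest located minimum at ωB97X-D/def2-SVP//B3LYP-D3(BJ)/def2-SVP in the gas phase that comes to 39.9 kcal/mol.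

Now the two sides of the step, carbon dioxide and the nitrile sulfide against the ring. The calculation reaches a reaction energy of 14.7 kcal/mol in electronic energy between the separate, relaxed molecules of the two sides at B3LYP-D3(BJ)/def2-SVP in the gas phase. In the same order of single points, next comes a reaction energy of 15.1 kcal/mol in electronic energy between the separate, relaxed molecules of the two sides at B3LYP-D3(BJ)/6-31G(d)//B3LYP-D3(BJ)/def2-SVP in the gas phase. Then come a reaction energy of 15.4 kcal/mol in electronic energy between the separate, relaxed molecules of the two sides at M06-2X/6-311+G(d,p)//B3LYP-D3(BJ)/def2-SVP in the gas phase and a reaction energy of 17.1 kcal/mol in electronic energy between the separate, relaxed molecules of the two sides at M06-2X/def2-TZVP//B3LYP-D3(BJ)/def2-SVP in the gas phase. The remaining single point yields a reaction energy of 18.8 kcal/mol in electronic energy between the separate, relaxed molecules of the two sides at ωB97X-D/def2-SVP//B3LYP-D3(BJ)/def2-SVP in the gas phase.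

What remains is the size of each shift in the barrier, level by level. Set against B3LYP-D3(BJ)/def2-SVP, B3LYP-D3(BJ)/6-31G(d)//B3LYP-D3(BJ)/def2-SVP moves the barrier, counted from the reactant at its lowest located minimum, by 0.4 kcal/mol, which counts as about the same, both in electronic energy in the gas phase. Next, set against B3LYP-D3(BJ)/def2-SVP, M06-2X/6-311+G(d,p)//B3LYP-D3(BJ)/def2-SVP raises the barrier, counted from the reactant at its lowest located minimum, by 4.2 kcal/mol, both in electronic energy in the gas phase. In the same way, set against B3LYP-D3(BJ)/def2-SVP, M06-2X/def2-TZVP//B3LYP-D3(BJ)/def2-SVP raises the barrier, counted from the reactant at its lowest located minimum, by 6.4 kcal/mol, both in electronic energy in the gas phase. Finally, set against B3LYP-D3(BJ)/def2-SVP, ωB97X-D/def2-SVP//B3LYP-D3(BJ)/def2-SVP raises the barrier, counted from the reactant at its lowest located minimum, by 6.6 kcal/mol, both in electronic energy in the gas phase.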